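`CC(C)C(=O)[N:1]=[O:7].C[OH:9]`

Two bonds have to be made and one broken: N1-O9 forms, O7-H9 forms, and O9-H9 breaks. The starting materials are the acyl nitroso compound `CC(C)C(=O)N=O` and methanol, `CO`. With labels the whole step is `CC(C)C(=O)[N:1]=[O:7].C[OH:9]>>CC(C)C(=O)[N:1]([OH:7])[O:9]C`. The methanol oxygen O9 ends up on the nitrogen N1, and the hydrogen H9 that it carried ends up on the nitroso oxygen O7. As drawn, N1-O7 drops to a single bond, and the product `CON(O)C(=O)C(C)C` carries a methoxy group and a hydroxy group on the same nitrogen, next to the isobutyryl carbonyl group.

All four reacting atoms, N1, O7, H9 and O9, take part in the same step, and at the saddle point they form a ring of four atoms. The saddle point and the minima on both sides of it were optimised at B3LYP-D3(BJ)/def2-SVP in the gas phase; each other level is a single point on those structures.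

For a chemist who reads one barrier in a paper, the open questions are these. How high is the climb to this four-membered ring at the level that gave the structures? What do the other three levels make of the same structures? By how much does the number move from one level to the next?

A word on bookkeeping comes in here: unless something else is named, an energy here is an electronic energy at B3LYP-D3(BJ)/def2-SVP in the gas phase, and a barrier is counted from the separated molecules. For the climb itself the calculation gives a 33.0 kcal/mol barrier in electronic energy above the separated molecules at B3LYP-D3(BJ)/def2-SVP in the gas phase. With the dispersion correction left off, it gives a 36.4 kcal/mol barrier in electronic energy above the separated molecules at B3LYP/def2-SVP//B3LYP-D3(BJ)/def2-SVP in the gas phase. The next level returns a 39.9 kcal/mol barrier in electronic energy above the separated molecules at M06-2X/def2-TZVP//B3LYP-D3(BJ)/def2-SVP in the gas phase. The fourth level gives a 39.2 kcal/mol barrier in electronic energy above the separated molecules at ωB97M-V/def2-TZVP//B3LYP-D3(BJ)/def2-SVP in the gas phase.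

Now the shifts, in the same order of levels. By the calculation, set against B3LYP-D3(BJ)/def2-SVP, B3LYP/def2-SVP//B3LYP-D3(BJ)/def2-SVP raises the barrier, counted from the separated molecules, by 3.4 kcal/mol, both in electronic energy in the gas phase. Next, set against B3LYP-D3(BJ)/def2-SVP, M06-2X/def2-TZVP//B3LYP-D3(BJ)/def2-SVP raises the barrier, counted from the separated molecules, by 6.8 kcal/mol, both in electronic energy in the gas phase. For the fourth level the calculation finds that, set against B3LYP-D3(BJ)/def2-SVP, ωB97M-V/def2-TZVP//B3LYP-D3(BJ)/def2-SVP raises the barrier, counted from the separated molecules, by 6.1 kcal/mol, both in electronic energy in the gas phase.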